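`C[C:5]([N+](=O)[O-])=[CH2:9].Fc1c(F)c(F)c([C:3](=[O:1])[O:2][OH:6])c(F)c1F`

Which bonds change in the step below, and what margin belongs to a further step of its class?

The alkene carbon C5 of `C[C:5]([N+](=O)[O-])=[CH2:9]` carries a methyl group and a nitro group, whose nitrogen is drawn with a positive formal charge and one of whose oxygens is drawn with a negative one, and C9, the other end of the double bond, is a methylene carbon. The peracid `Fc1c(F)c(F)c([C:3](=[O:1])[O:2][OH:6])c(F)c1F` ends in a peroxy chain: the terminal oxygen O6 carries H6 and is bonded to O2, O2 is bonded to the carbonyl carbon C3, and C3 also bears the carbonyl oxygen O1 and a pentafluorophenyl ring. The whole step is `C[C:5]([N+](=O)[O-])=[CH2:9].Fc1c(F)c(F)c([C:3](=[O:1])[O:2][OH:6])c(F)c1F>>C[C@:5]1([N+](=O)[O-])[CH2:9][O:6]1.Fc1c(F)c(F)c([C:3]([OH:1])=[O:2])c(F)c1F`. As drawn, from left to right, this step is an epoxidation of an alkene by a peracid (the Prilezhaev reaction).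

The right side holds two molecules. The epoxide `C[C@:5]1([N+](=O)[O-])[CH2:9][O:6]1` has a three-membered ring of two carbons and one oxygen, and the other product, `[O:2]=[C:3]([OH:1])c1c(F)c(F)c(F)c(F)c1F`, is pentafluorobenzoic acid. O6 passes from the peracid to the alkene: C9-O6 and C5-O6 are new bonds, and O6-O2 breaks. C9-C5 drops to a single bond. C5 is a stereocentre in the epoxide, drawn as one configuration. H6 passes from O6 to O1: O6-H6 breaks, and H6-O1 is a new bond. C3-O1 drops to a single bond, and O2-C3 rises to a double bond. In the acid, O1 is the hydroxyl oxygen and O2 the carbonyl oxygen.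

Reaction energies are differences between the separate, relaxed molecules of the two sides; the two levels differ in how the energy is computed, not in the structures: the geometries are those of B3LYP-D3(BJ)/def2-SVP; the comparison is of electronic energies in the gas phase. This step's reaction energy is -54.3 kcal/mol at M06-2X/def2-TZVP and -51.0 kcal/mol at ωB97M-V/def2-TZVP; that is a shift of +3.3 kcal/mol. Over 503 counted steps of this class, the shift has its median at +3.1 kcal/mol; +2.5 kcal/mol to +3.8 kcal/mol holds eight of ten; among those counted, this step lies inside that span. On a further step of the class, add 3.1 kcal/mol to its reaction energy at M06-2X/def2-TZVP to estimate the one at ωB97M-V/def2-TZVP; 0.7 kcal/mol is the margin (how far that span reaches from its median); that margin is on the change of level alone. Worked on this step, -54.3 kcal/mol plus 3.1 kcal/mol makes -51.2 kcal/mol; the value computed at ωB97M-V/def2-TZVP is -51.0 kcal/mol; the two values lie 0.2 kcal/mol apart, inside the margin.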